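The question is how high the barrier of the step `COC(=O)[C@:8]12[C@@](C)(C(F)(F)F)C[C@H:5]([CH:9]=[CH:4]1)[O:2][C:6]2=O>>COC(=O)[C:8]1=[CH:4][CH:9]=[CH:5]C[C@]1(C)C(F)(F)F.O=[C:6]=[O:2]` lies and how its number depends on starting point, level and medium.

C8 carries the ester group and is bonded to the quaternary carbon bearing a methyl and a trifluoromethyl group, to C6, the carbonyl carbon of the lactone bridge, and to C4 of the ring double bond. C5 stands at the other bridgehead: it carries O2, the ring oxygen of that bridge, and C9, and a methylene group links it to the quaternary carbon. Two bonds break, C8-C6 and C5-O2, and carbon dioxide leaves with C6 and O2. C8-C4 and C9-C5 rise to double bonds, C4-C9 drops to a single bond, and O2-C6 rises to a double bond. The step drawn here, read from left to right, is a retro-Diels-Alder loss of carbon dioxide from the bicyclic adduct of a 2-pyrone and an alkene. The transition state is s-cis: the oxygen of the non-reacting carbonyl group on C8 lies on the same side of its bond to C8 as the forming double bond C8-C4.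

The forecaster reasoned that the ester on C8 would stabilise the transition state. The forecaster expected conjugation with the ester and relief around the quaternary carbon to bring the barrier a little below that of an unsubstituted case. The forecaster reasoned that stable carbon dioxide and the conjugated diene ester would make the reaction clearly downhill.

Energies are given in electronic energy at ωB97M-V/def2-TZVP//B3LYP-D3(BJ)/def2-SVP in the gas phase, unless something else is named, and a barrier is counted from the reactant at its lowest located minimum. The calculation gives a 37.3 kcal/mol barrier in electronic energy above the reactant at its lowest located minimum at ωB97M-V/def2-TZVP//B3LYP-D3(BJ)/def2-SVP in the gas phase. The blind forecast of 29.0 kcal/mol for the barrier in electronic energy above the reactant at its lowest located minimum at ωB97M-V/def2-TZVP//B3LYP-D3(BJ)/def2-SVP in the gas phase was 8.3 kcal/mol too low.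

Where the count starts is the next point. The reactant end of the path offers a zero of its own, and from it the saddle point shows a 37.3 kcal/mol barrier in electronic energy above the minimum at the reactant end of the path at ωB97M-V/def2-TZVP//B3LYP-D3(BJ)/def2-SVP in the gas phase.

Now the level of theory. Level by level, the barrier in electronic energy above the reactant at its lowest located minimum in the gas phase, always with the saddle point and the minima on both sides as optimised at B3LYP-D3(BJ)/def2-SVP, comes to 30.8 kcal/mol at B3LYP-D3(BJ)/def2-SVP, 30.6 kcal/mol at B3LYP/6-31G(d), 35.8 kcal/mol at PBE0-D3(BJ)/def2-SVP, 34.5 kcal/mol at PBE0-D3(BJ)/def2-TZVP and 37.3 kcal/mol at ωB97M-V/def2-TZVP. Taken one by one, going from B3LYP-D3(BJ)/def2-SVP to B3LYP/6-31G(d)//B3LYP-D3(BJ)/def2-SVP, in electronic energy in the gas phase, moves the barrier, counted from the reactant at its lowest located minimum, by 0.2 kcal/mol, which counts as about the same. Next, going from B3LYP-D3(BJ)/def2-SVP to PBE0-D3(BJ)/def2-SVP//B3LYP-D3(BJ)/def2-SVP, in electronic energy in the gas phase, raises the barrier, counted from the reactant at its lowest located minimum, by 5.0 kcal/mol. In the third comparison, going from B3LYP-D3(BJ)/def2-SVP to PBE0-D3(BJ)/def2-TZVP//B3LYP-D3(BJ)/def2-SVP, in electronic energy in the gas phase, raises the barrier, counted from the reactant at its lowest located minimum, by 3.7 kcal/mol.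

The medium comes last, with two continuum models for each of two solvents. Going from the gas phase to a conductor-like polarizable continuum model of acetonitrile at B3LYP-D3(BJ)/def2-SVP, in electronic energy, lowers the barrier, counted from the reactant at its lowest located minimum, by 1.3 kcal/mol. Going from the gas phase to the SMD (solvation model based on density) continuum model of acetonitrile at B3LYP-D3(BJ)/def2-SVP, in electronic energy, lowers the barrier, counted from the reactant at its lowest located minimum, by 1.4 kcal/mol. Going from the gas phase to a conductor-like polarizable continuum model of toluene at B3LYP-D3(BJ)/def2-SVP, in electronic energy, moves the barrier, counted from the reactant at its lowest located minimum, by 0.6 kcal/mol, which counts as about the same. Going from the gas phase to the SMD (solvation model based on density) continuum model of toluene at B3LYP-D3(BJ)/def2-SVP, in electronic energy, moves the barrier, counted from the reactant at its lowest located minimum, by 0.6 kcal/mol, which counts as about the same.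

The step leads on to its products. The path ends with a reaction energy of -11.2 kcal/mol in electronic energy between the minima at the two ends of the path at ωB97M-V/def2-TZVP//B3LYP-D3(BJ)/def2-SVP in the gas phase. The geometries give a reaction energy of -14.8 kcal/mol in electronic energy between the minima at the two ends of the path at B3LYP-D3(BJ)/def2-SVP in the gas phase. Full separation gives a reaction energy of -8.3 kcal/mol in electronic energy between the separate, relaxed molecules of the two sides at ωB97M-V/def2-TZVP//B3LYP-D3(BJ)/def2-SVP in the gas phase. The blind forecast of -15.0 kcal/mol for the reaction energy in electronic energy between the separate, relaxed molecules of the two sides at ωB97M-V/def2-TZVP//B3LYP-D3(BJ)/def2-SVP in the gas phase was 6.7 kcal/mol too low.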